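Start with the two molecules. In `CC(C)/[C:1](C)=[S+:9]/[O-:3]`, C1 carries a methyl group and an isopropyl group and is double-bonded to S9; S9 has a formal positive charge and is bonded to O3, which has a formal negative charge. In `N#C[C:5]#[C:7]C#N`, C5 and C7 are joined by a triple bond, and each of these two carbons carries one cyano group. Both ends of that triple bond bear the same group, so the alkyne presents one kind of end to its partner. Drawn as one step, the reaction is `CC(C)/[C:1](C)=[S+:9]/[O-:3].N#C[C:5]#[C:7]C#N>>CC(C)[C@@:1]1(C)[S:9][O:3][C:7](C#N)=[C:5]1C#N`.

As drawn, from left to right, this step is a 1,3-dipolar cycloaddition of a sulfine (a thiocarbonyl oxide) to an alkyne.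

Which atoms end up joined? In the product, C1 is bonded to C5 and O3 is bonded to C7, so two bonds form: C1-C5 and O3-C7. C1-S9 drops to a single bond. C5-C7, drawn triple in the reactant, is drawn double in the product. C1 now has four different neighbours: the methyl group, the isopropyl group, S9 and C5. The product contains a ring of five atoms, with sulfur and oxygen side by side.

How high is the saddle point between these two ends? What follows is electronic energy at ωB97M-V/def2-TZVP on geometries from B3LYP-D3(BJ)/def2-SVP in the gas phase wherever nothing else is named, with each barrier counted from the separated molecules. On that footing, the calculation finds a barrier of 16.9 kcal/mol in electronic energy above the separated molecules at ωB97M-V/def2-TZVP//B3LYP-D3(BJ)/def2-SVP in the gas phase.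

Does that number stay put when the geometries stay fixed and only the level changes? The barrier in electronic energy above the separated molecules in the gas phase, always with the saddle point and the minima on both sides as optimised at B3LYP-D3(BJ)/def2-SVP, comes to 7.7 kcal/mol at B3LYP-D3(BJ)/def2-SVP, 6.4 kcal/mol at PBE0-D3(BJ)/def2-SVP, 14.3 kcal/mol at PBE0-D3(BJ)/def2-TZVP, 11.6 kcal/mol at ωB97X-D/def2-SVP and 16.9 kcal/mol at ωB97M-V/def2-TZVP.

Each of these values can be read against the level that supplied the geometries. How far does the barrier move from there? In the first comparison, going from B3LYP-D3(BJ)/def2-SVP to PBE0-D3(BJ)/def2-SVP//B3LYP-D3(BJ)/def2-SVP, in electronic energy in the gas phase, lowers the barrier, counted from the separated molecules, by 1.3 kcal/mol. Next, going from B3LYP-D3(BJ)/def2-SVP to PBE0-D3(BJ)/def2-TZVP//B3LYP-D3(BJ)/def2-SVP, in electronic energy in the gas phase, raises the barrier, counted from the separated molecules, by 6.6 kcal/mol. For the last of the three, going from B3LYP-D3(BJ)/def2-SVP to ωB97X-D/def2-SVP//B3LYP-D3(BJ)/def2-SVP, in electronic energy in the gas phase, raises the barrier, counted from the separated molecules, by 4.0 kcal/mol.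

Where does the step lead, once the ring has closed? The step shows a -49.6 kcal/mol reaction energy in electronic energy between the minima at the two ends of the path at B3LYP-D3(BJ)/def2-SVP in the gas phase. The path has a -47.0 kcal/mol reaction energy in electronic energy between the minima at the two ends of the path at ωB97M-V/def2-TZVP//B3LYP-D3(BJ)/def2-SVP in the gas phase.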